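`Cl[C:6]#[N+:2][O-:9].CO[C:8]1=[CH:5]C(=O)CCC1`

C6-C8 and O9-C5: those are the two bonds you have to make here, and this is the reaction they belong to: `Cl[C:6]#[N+:2][O-:9].CO[C:8]1=[CH:5]C(=O)CCC1>>CO[C@@:8]12CCCC(=O)[C@@H:5]1[O:9][N:2]=[C:6]2Cl`. As drawn, from left to right, this step is a 1,3-dipolar cycloaddition of a nitrile oxide to an alkene.

What is on the left? Take the molecule with the chlorine: C6 carries the chlorine atom and is triple-bonded to N2, N2 carries the positive formal charge, and O9, bonded to N2, carries the negative one. The other partner is a six-membered carbon ring with a ketone group. Where is its alkene? Between C8 and C5. C8 bears a methoxy group and a ring methylene; C5 bears one hydrogen and is bonded to the ketone carbon.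

Now the right-hand side. What do you get? One molecule with two fused rings. C6 is bonded to C8, O9 to C5, and the new five-membered ring runs O9, N2, C6, C8, C5. It shares C8-C5 with the six-membered ring. Which bonds are gone? No link between two atoms is lost outright: C8-C5 drops to a single bond, and C6-N2 is drawn double where it was triple. Neither formal charge remains. C8 now carries the methoxy oxygen and three carbons; C5 carries hydrogen, O9 and two carbons. Both are drawn as stereocentres.

Both levels are run on one set of geometries, from B3LYP-D3(BJ)/def2-SVP; reaction energies are differences between the separate, relaxed molecules of the two sides; the energies are electronic, in the gas phase. From M06-2X/def2-TZVP to ωB97M-V/def2-TZVP this step's reaction energy goes from -40.0 kcal/mol to -45.1 kcal/mol; that is a shift of -5.1 kcal/mol. Within the class, over 1,539 counted steps, the median shift is -4.3 kcal/mol and eight of ten fall between -5.1 kcal/mol and -3.3 kcal/mol; this step is among those counted and lies at the lower end of that span. As to a further step of the class, take 4.3 kcal/mol off the value at M06-2X/def2-TZVP, and the result estimates that step's reaction energy at ωB97M-V/def2-TZVP, usually to within 1.0 kcal/mol, as far as that span reaches from the median; it is the shift's spread that the margin measures: how near either level comes to the true value is another matter. For this step the rule yields -40.0 kcal/mol less 4.3 kcal/mol, that is -44.3 kcal/mol, against -45.1 kcal/mol at ωB97M-V/def2-TZVP; the difference, 0.8 kcal/mol, is inside the margin.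

How often such an estimate holds was counted on some computed cases of the class; for further cases it may hold less often.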